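Let's start with what has to be made and what has to change in `c1coc(/[CH:8]=[CH:1]/[CH:3]=[CH2:9])c1.COC(=O)[CH:4]=[CH2:2]>>COC(=O)[C@@H:4]1[C@H:8](c2ccco2)[CH:1]=[CH:3][CH2:9][CH2:2]1`. Two new bonds are needed: C9-C2 forms, and C8-C4 forms. Nothing is drawn as breaking outright, so what else do you have to track? The remaining changes are changes of bond order. C2-C4 drops to a single bond, C9-C3 drops to a single bond, and C1-C8 drops to a single bond, while C3-C1 rises to a double bond. The furan ring stays on C8 and the ester group stays on C4.

The step drawn here, read from left to right, is a Diels-Alder reaction.

Where do the geometries come from? The saddle point and the minima on both sides were optimised at B3LYP-D3(BJ)/def2-SVP, and every other level you meet today is a single point on those geometries. At the saddle point the reacting atoms form a ring of six atoms, and the arrangement is endo, with the ester carbonyl group s-cis to the reacting C2-C4 double bond.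

Now you have two open questions. How high is the barrier at the geometry's own level? And how far does the number differ at each of the other levels?

One convention before any energy: energies are given in electronic energy at B3LYP-D3(BJ)/def2-SVP in the gas phase and a barrier is counted from the separated molecules, unless something else is named. The calculation gives a barrier that comes to 7.7 kcal/mol in electronic energy above the separated molecules at B3LYP-D3(BJ)/def2-SVP in the gas phase. For the whole step you have a reaction energy of -39.4 kcal/mol in electronic energy between the separate, relaxed molecules of the two sides at B3LYP-D3(BJ)/def2-SVP in the gas phase.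

Begin the other levels with ωB97X-D/def2-SVP, which shares its basis set with the geometry's own level. This single point gives a barrier that comes to 11.9 kcal/mol in electronic energy above the separated molecules at ωB97X-D/def2-SVP//B3LYP-D3(BJ)/def2-SVP in the gas phase. Beside it stands a reaction energy of -48.9 kcal/mol in electronic energy between the separate, relaxed molecules of the two sides at ωB97X-D/def2-SVP//B3LYP-D3(BJ)/def2-SVP in the gas phase. Set against B3LYP-D3(BJ)/def2-SVP, ωB97X-D/def2-SVP//B3LYP-D3(BJ)/def2-SVP raises the barrier, counted from the separated molecules, by 4.2 kcal/mol; both barriers are in electronic energy in the gas phase.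

Now keep that functional and change the basis set. What do you find at ωB97X-D/def2-TZVP? You find a barrier that comes to 16.1 kcal/mol in electronic energy above the separated molecules at ωB97X-D/def2-TZVP//B3LYP-D3(BJ)/def2-SVP in the gas phase. The step itself comes out with a reaction energy of -41.0 kcal/mol in electronic energy between the separate, relaxed molecules of the two sides at ωB97X-D/def2-TZVP//B3LYP-D3(BJ)/def2-SVP in the gas phase. Set against B3LYP-D3(BJ)/def2-SVP, ωB97X-D/def2-TZVP//B3LYP-D3(BJ)/def2-SVP raises the barrier, counted from the separated molecules, by 8.4 kcal/mol; both barriers are in electronic energy in the gas phase.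

A third basis set brings ωB97X-D/6-311+G(d,p). Here the calculation yields a barrier that comes to 14.4 kcal/mol in electronic energy above the separated molecules at ωB97X-D/6-311+G(d,p)//B3LYP-D3(BJ)/def2-SVP in the gas phase. Alongside it you have a reaction energy of -43.2 kcal/mol in electronic energy between the separate, relaxed molecules of the two sides at ωB97X-D/6-311+G(d,p)//B3LYP-D3(BJ)/def2-SVP in the gas phase. Set against B3LYP-D3(BJ)/def2-SVP, ωB97X-D/6-311+G(d,p)//B3LYP-D3(BJ)/def2-SVP raises the barrier, counted from the separated molecules, by 6.7 kcal/mol; both barriers are in electronic energy in the gas phase.

The remaining level is M06-2X/def2-TZVP. What does it say? It gives a barrier that comes to 14.9 kcal/mol in electronic energy above the separated molecules at M06-2X/def2-TZVP//B3LYP-D3(BJ)/def2-SVP in the gas phase. For the step as a whole, note a reaction energy of -39.5 kcal/mol in electronic energy between the separate, relaxed molecules of the two sides at M06-2X/def2-TZVP//B3LYP-D3(BJ)/def2-SVP in the gas phase. Set against B3LYP-D3(BJ)/def2-SVP, M06-2X/def2-TZVP//B3LYP-D3(BJ)/def2-SVP raises the barrier, counted from the separated molecules, by 7.2 kcal/mol; both barriers are in electronic energy in the gas phase.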